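Take the reactant end of the path, with the two molecules as they come out of the bottle and every bond still as drawn on the left of this scheme: `Fc1ccc([N:6]=[N+:7]=[N-:5])cc1.CO[CH:4]=[CH2:2]>>CO[C@@H:4]1[N:5]=[N:7][N:6](c2ccc(F)cc2)[CH2:2]1`. On the left, the azide is a chain of three nitrogens, N6, N7 and N5, with N6 carrying the fluorophenyl ring and N5 at the free end. The other molecule is a methyl vinyl ether: C4 carries the methoxy group, and C2 is the plain methylene end. On the right, those five atoms sit in one ring, with the fluorophenyl ring still on N6 and the methoxy group still on C4.

The step drawn here, read from left to right, is a 1,3-dipolar cycloaddition of an azide to an alkene.

Two bonds form, N6-C2 and N5-C4, and each joins one end of the azide chain to one end of the alkene. C2-C4 drops to a single bond, and so does N6-N7. The labels settle which nitrogen goes to which carbon: the aryl-bearing N6 ends up on the methylene carbon C2, and the free end N5 on C4, the carbon with the methoxy group. What a chemist planning this wants next is what the crossing costs and how the two bonds get made.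

What follows is electronic energy at B3LYP-D3(BJ)/def2-SVP in the gas phase, with each barrier counted from the complex of the two partners, wherever nothing else is named. Bond orders are Wiberg bond orders in the IAO basis.

Where does the transition state lie? 44% of the stretch of the path in which the bonds change lies before the transition state. Watch N6-C2 and N5-C4 at that place on the path: at 44% of the stretch of the path in which the bonds change, the electronic energy at B3LYP-D3(BJ)/def2-SVP in the gas phase is 22.1 kcal/mol above the complex of the two partners, with N6-C2 at 2.12 Å (bond order 0.34), N5-C4 at 2.16 Å (0.34). The price of getting over is a 22.1 kcal/mol barrier in electronic energy above the complex of the two partners at B3LYP-D3(BJ)/def2-SVP in the gas phase. Beside it stands a 26.4 kcal/mol barrier in electronic energy above the complex of the two partners at ωB97M-V/def2-TZVP//B3LYP-D3(BJ)/def2-SVP in the gas phase. And how far have the two forming bonds come at the transition state, taken on average? Early or late is judged here by the bond orders: on average the two forming bonds have come 36% of their way at the transition state (early under 40%, late over 60%), which makes it early; the place on the way, in per cent of the stretch, is a second measure.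

Now the timing. Do N6-C2 and N5-C4 change together, or does one run ahead of the other? Along the path N5-C4 and N6-C2 change together. The path runs in one stage.

Past the transition state, look again at N6-C2 and N5-C4: at 99% of the stretch of the path in which the bonds change, the electronic energy at B3LYP-D3(BJ)/def2-SVP in the gas phase is 12.4 kcal/mol below the complex of the two partners, with N6-C2 at 1.56 Å (bond order 0.92), N5-C4 at 1.57 Å (0.91). At 99% of that stretch the path is not yet at its end: the energy there lies 8.9 kcal/mol above the minimum at the product end of the path. The step as a whole comes to a -21.3 kcal/mol reaction energy in electronic energy between the minima at the two ends of the path at B3LYP-D3(BJ)/def2-SVP in the gas phase.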